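`COC(=O)[C:2]1=[C:5](C(F)(F)F)[N:6](C)[C:10](=[O:4])[C:1]1=O>>COC(=O)[C:2](/[C:5](C(F)(F)F)=[N:6]/C)=[C:1]=O.[C-:10]#[O+:4]`

`COC(=O)[C:2]1=[C:5](c2ccccn2)[N:6](C)[C:10](=[O:4])[C:1]1=[O:7]>>COC(=O)[C:2](/[C:5](c1ccccn1)=[N:6]/C)=[C:1]=[O:7].[C-:10]#[O+:4]`

Each of the two reactions drawn here, read from left to right, is a loss of carbon monoxide from a pyrrole-2,3-dione to an imidoylketene.

One change separates the two structures: C5 carries a trifluoromethyl group in the trifluoromethyl member and a 2-pyridyl ring in the 2-pyridyl member, joined through the ring carbon next to the pyridine nitrogen. Everything else in the drawing is shared, so one description covers both.

Each reactant is a five-membered ring made of C1, C2, C5, N6 and C10. C1 and C10 are bonded to each other, and both are carbonyl carbons, with O4 on C10. N6 carries a methyl group and C2 carries the methyl ester. C2-C5 is the ring's carbon-carbon double bond.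

Note to self on the bond changes: two bonds break, N6-C10 and C10-C1, and the drawing has no bond forming between atoms that start apart. C10 leaves the ring with O4 as carbon monoxide, and C10-O4 goes from a carbonyl double bond to the triple bond of that molecule. N6-C5 rises to a double bond, giving the imine. C2-C5 drops to a single bond. C1-C2 rises to a double bond, which with the oxygen on C1 gives the ketene end.

Where the changed group sits: it is on C5, which neither gains nor loses a bond as drawn, though N6-C5 and C2-C5 both change order. C5 is bonded directly to N6, an atom that loses a bond, and is two bonds away from C10. The group stays on C5 in the open-chain product, and the second product, carbon monoxide, is the same molecule for both members.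

One set of geometries, from the gas phase, serves both media; which barrier is the lower is said only for gaps over 1.0 kcal/mol; for either member a barrier is the height above the reactant at its lowest located minimum; all barriers here are electronic energies from one level, B3LYP-D3(BJ)/def2-SVP.

In the gas phase, the trifluoromethyl member has a barrier of 43.3 kcal/mol and the 2-pyridyl member one of 46.7 kcal/mol; the trifluoromethyl member's is the lower by 3.4 kcal/mol.

The barriers in a conductor-like polarizable continuum model of toluene are 45.3 kcal/mol for the trifluoromethyl member and 49.1 kcal/mol for the 2-pyridyl member, a gap of 3.8 kcal/mol with the trifluoromethyl member as the lower.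

The trifluoromethyl member's barrier moves by +2.0 kcal/mol from the gas phase to the conductor-like model of toluene, the 2-pyridyl member's by +2.4 kcal/mol; the gap between the two, counted as the 2-pyridyl member's barrier less the trifluoromethyl member's, changes from +3.4 kcal/mol to +3.8 kcal/mol, by 0.4 kcal/mol.

For the 218 pairs counted in this class, which 155 reactions make up, the median size of a barrier's move is 2.7 kcal/mol, that of a gap's move 0.3 kcal/mol; 0.8 kcal/mol or less is the move of eight gaps in ten; 152 of the pairs have a gap that is called in the gas phase: in the conductor-like model of toluene the order is kept in 147 of these, turned round in none and too close to call in 5; the count takes in this pair too.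

As for a further pair of this class, take the gap in the gas phase as the estimate of the gap in the conductor-like model of toluene, usually to within 0.8 kcal/mol; a single barrier is another matter: its median move, 2.7 kcal/mol, is at least twice the gap's, 0.3 kcal/mol; these numbers leave aside how near the continuum model comes to the truth.

This pair's own move of the gap, 0.4 kcal/mol, lies within the 0.8 kcal/mol that covers eight cases of ten; the trifluoromethyl member has the lower barrier in the gas phase and in the conductor-like model of toluene alike: the order holds.

How often such an estimate holds was counted on some computed cases of the class; for further cases it may hold less often.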